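`C/[CH:2]=[CH:6]/N.C[C:5](N)=[O:8]`

Bonds C5-C6 and O8-C2 to be made, C6-C2 and C5-O8 to be taken down to single bonds: what does the step `C/[CH:2]=[CH:6]/N.C[C:5](N)=[O:8]>>C[C:5]1(N)[O:8][CH:2](C)[CH:6]1N` do at these atoms, and what does its barrier say for a next step of its class?

The bonds that change in this step: a carbon-carbon bond forms, a carbon-oxygen bond forms, a carbon-carbon double bond becomes a single bond and a carbon-oxygen double bond becomes a single bond; the members of its class, steps that start from two molecules, drawn from a public data set and recomputed here, share this pattern. Membership goes by the changing bonds and by which of them share an atom, not by what else the molecules bear; the largest member has 10 non-hydrogen atoms.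

The enamine `C/[CH:2]=[CH:6]/N` has a chain of three carbons: C2 carries a methyl group and one hydrogen, C6 carries an amino group and one hydrogen, and the double bond C6-C2 joins them. The second molecule, `C[C:5](N)=[O:8]`, is acetamide: C5 carries a methyl group and an amino group and is double-bonded to O8. Two bonds form, and each links one molecule to the other: C5-C6 joins the amide carbon to the amino-bearing alkene carbon, and O8-C2 joins the carbonyl oxygen to the methyl-bearing alkene carbon. C6-C2 drops to a single bond, and C5-O8 drops to a single bond. The product `C[C:5]1(N)[O:8][CH:2](C)[CH:6]1N` is an oxetane, a ring of four atoms as drawn, made of C5, O8, C2 and C6: O8 is the ring oxygen between C5 and C2, C5 now bears a methyl group and an amino group, C2 a methyl group and one hydrogen, C6 an amino group and one hydrogen.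

Gas phase, electronic energies, barriers from the separated molecules; the geometries come from B3LYP-D3(BJ)/def2-SVP. From B3LYP-D3(BJ)/def2-SVP to ωB97M-V/def2-TZVP this step's barrier goes from 62.4 kcal/mol to 63.7 kcal/mol: by +1.3 kcal/mol. The 193 steps of its class computed alike show +1.0 kcal/mol in the median for that change, eight of ten between -0.5 kcal/mol and +3.1 kcal/mol: this step lies inside that span. Between B3LYP-D3(BJ)/def2-SVP and ωB97M-V/def2-TZVP the class moves by +1.0 kcal/mol in the median, less than the scatter around it: what counts on a next step of this class computed alike is the allowance, 2.1 kcal/mol around the barrier at B3LYP-D3(BJ)/def2-SVP with the median added: it held in eight of ten or more of these steps. This step's own barriers, 62.4 kcal/mol at B3LYP-D3(BJ)/def2-SVP and 63.7 kcal/mol at ωB97M-V/def2-TZVP, differ by 1.3 kcal/mol; adding the median gives 63.4 kcal/mol and leaves 0.3 kcal/mol: within the allowance. This step belongs to the 193 steps counted.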